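Student: In this step, `COc1cccc([C:6](=[O:4])[C:2](C)(C)[C:3](=[O:8])[O-:9])c1>>COc1cccc([C:6]([O-:4])=[C:2](C)C)c1.[C:3](=[O:8])=[O:9]`, which bonds move, and how high is the barrier?

Tutor: Start with the drawing. C2 carries two methyl groups and stands between two carbons that each hold oxygen: C3, the carboxylate carbon with O8 and O9, and C6, the ketone carbon with O4 and the methoxy-bearing benzene ring. The negative charge is drawn on O9. On the right, that charge stands on O4, C2 and C6 share a double bond, and C3 has left with both of its oxygens as `O=C=O`.

The step drawn here, read from left to right, is a loss of carbon dioxide from a beta-keto carboxylate.

As drawn, one bond breaks, C3-C2, and none forms. C2-C6 rises to a double bond, C6-O4 drops to a single bond, and O9-C3 rises to a double bond. So three questions are open. How long is the breaking bond at the saddle point? How far have its neighbours come by then? Which way does charge move on its two carbons?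

Take the length. The path starts with C3-C2 at 1.57 Å at the reactant end of the path, and the saddle point has C3-C2 at 2.65 Å at the transition state.

Now the bond orders, and here the bond orders are of Wiberg's kind, in the IAO basis and the charges are IAO charges, at B3LYP-D3(BJ)/ma-def2-SVP (with p functions on hydrogen). C3-C2 has made 91% of its change in bond order at the transition state, with a bond order of 0.10 for C3-C2. In the ketone part, the saddle point shows a bond order of 1.49 for C2-C6 and a bond order of 1.34 for C6-O4. The departing unit has a bond order of 1.85 for O9-C3 and a bond order of 1.86 for C3-O8.

What of the charges? The path opens with a charge of -0.06 e on C2 at the reactant end of the path and reaches a charge of -0.17 e on C2 at the transition state. The other carbon of the breaking bond opens with a charge of 0.51 e on C3 at the reactant end of the path and reaches a charge of 0.66 e on C3 at the transition state.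

Where does this point lie between the two ends? The saddle point is late, and the path has a single stage.

Now the height. Here the level is ωB97M-V/def2-TZVP//B3LYP-D3(BJ)/ma-def2-SVP (with p functions on hydrogen) in a conductor-like polarizable continuum model of water, energies are told in electronic energy and a barrier is measured from the reactant at its lowest located minimum, save where something else is named; the geometries were optimised in that medium too. The calculation gives a 26.2 kcal/mol barrier above the reactant at its lowest located minimum, in electronic energy at ωB97M-V/def2-TZVP//B3LYP-D3(BJ)/ma-def2-SVP (with p functions on hydrogen) in a conductor-like polarizable continuum model of water.

And where does the step end? It closes with a reaction energy of 28.5 kcal/mol between the separate, relaxed molecules of the two sides, in electronic energy at ωB97M-V/def2-TZVP//B3LYP-D3(BJ)/ma-def2-SVP (with p functions on hydrogen) in a conductor-like polarizable continuum model of water.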